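`NC(=O)/[CH:3]=[CH:2]/[CH:1]=[CH:4]/CCC[CH:7]=[CH2:5]`

Notes to self, one step only. C3 carries the amide group and sits at one end of the diene made of the double bonds C2-C3 and C1-C4. C4, at the other end, carries a three-carbon tether. That tether ends at C7, and C7 is double-bonded to the terminal carbon C5.

The step as drawn: `NC(=O)/[CH:3]=[CH:2]/[CH:1]=[CH:4]/CCC[CH:7]=[CH2:5]>>NC(=O)[C@@H:3]1[CH2:5][C@@H:7]2CCC[C@@H:4]2[CH:1]=[CH:2]1`

The step drawn here, read from left to right, is an intramolecular Diels-Alder reaction.

Two bonds form, C4-C7 and C3-C5. C1-C2 rises to a double bond, while C2-C3, C4-C1 and C7-C5 each drop to a single bond. The product has a six-membered ring fused to a five-membered ring. The path followed here has a cis transition state, with the amide carbonyl group s-cis to the C2-C3 double bond.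

From the structures alone, the forecaster reasoned that the amide group would draw electron density out of the diene. It thought the alkene would be the electron-rich partner. With no donor on that alkene, the pairing should be workable and not strongly activated. The forecaster expected a barrier somewhat above that of a strongly matched pair. The forecaster mistakenly thought the amide group should favour C3-C5 (an acceptor on C3 makes the far end of the diene, C4, the electrophilic one), but reasoned that the short tether would outweigh this supposed preference and bring C4-C7 on ahead of C3-C5. The forecaster expected a single stage with no intermediate. The forecaster reasoned that trading two pi bonds for two sigma bonds would pull the saddle toward the reactant side. The forecaster concluded that the forming bonds would sit near the midpoint of their contraction, which would make the transition state central.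

Conventions for the numbers: unless the sentence names something else, read every energy as electronic energy at B3LYP-D3(BJ)/def2-SVP in the gas phase and every barrier as measured from the minimum at the reactant end of the path. Also, the bond orders are of Wiberg's kind, in the IAO basis.

The atoms to watch are C4, C7, C3 and C5. 26% into the stretch of the path in which the bonds change, the electronic energy at B3LYP-D3(BJ)/def2-SVP in the gas phase stands at 14.5 kcal/mol above the minimum at the reactant end of the path; C4-C7 is 2.47 Å long (bond order 0.14), C3-C5 is 2.41 Å long (0.16).

Where does the transition state lie? The transition state is reached at 46% of the stretch of the path in which the bonds change.

For the height of this saddle, the calculation has a barrier that comes to 23.5 kcal/mol in electronic energy above the minimum at the reactant end of the path at ωB97M-V/def2-TZVP//B3LYP-D3(BJ)/def2-SVP in the gas phase. The path's own energies come with a barrier that comes to 18.7 kcal/mol in electronic energy above the minimum at the reactant end of the path at B3LYP-D3(BJ)/def2-SVP in the gas phase. The blind forecast of 23.0 kcal/mol for the barrier in electronic energy above the minimum at the reactant end of the path at B3LYP-D3(BJ)/def2-SVP in the gas phase came out 4.3 kcal/mol too high.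

Regarding the location of the saddle, the blind forecast that the transition state would be central does not hold: early or late is judged here by the bond orders: on average the two forming bonds have come 37% of their way at the transition state (early under 40%, late over 60%), which makes it early; the place on the way, in per cent of the stretch, is a second measure.

Do C4-C7 and C3-C5 change one after the other? C4-C7 has made half of its change by 55% of the stretch of the path in which the bonds change, and C3-C5 has made half of its change by 53% of that stretch. As for the sequence, the blind forecast that C4-C7 would change before C3-C5 along the path stays open: the calculation does not settle it.

The forecast that the path would run in one stage holds: the path has a single stage.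

Back to the atoms C4, C7, C3 and C5 at the next point. 75% into the stretch of the path in which the bonds change, the electronic energy at B3LYP-D3(BJ)/def2-SVP in the gas phase stands at 3.2 kcal/mol above the minimum at the reactant end of the path; C4-C7 is 1.96 Å long (bond order 0.76), C3-C5 is 1.89 Å long (0.80).

The path goes on beyond the point at 75% of that stretch: the energy there is still 36.4 kcal/mol above the minimum at the product end of the path.

The step as a whole has a -33.2 kcal/mol reaction energy in electronic energy between the minima at the two ends of the path at B3LYP-D3(BJ)/def2-SVP in the gas phase.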